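Here is the step I am asking about: `C1c2c(C[C@H]([C@H]1OC(=O)c1[c:5]c(OC[CH:2]=[CH2:9])c(c(O)c1)O)O)cccc2>>[CH:2]1[CH2:9][c:5]2c(C(O[C@@H]3[C@H](O)Cc4c(C3)cccc4)=O)cc(O)c(O)c2OC1`. How high is its barrier?

Let us begin with what the drawing shows. C5 is the aromatic carbon that carries the radical. One ring neighbour of C5 bears the ester group, and the other bears the oxygen of the allyl ether. That oxygen is joined to a methylene group, then to C2, and C9 is the terminal methylene carbon of the double bond. Two hydroxyl groups stand further round the aromatic ring. Between the two sides, C9-C5 forms and C9-C2 becomes a single bond. In the drawn product, the radical sits on C2.

In kind, the step is a closure of a six-membered ring by an aryl radical on an allyl group.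

From the structures one would expect a very reactive radical. The forecaster reasoned that aryl radicals are very reactive, and that swapping an alkene pi bond for a carbon-carbon sigma bond should release a great deal of energy. It concluded that the transition state should be early, with a long forming bond. The forecaster thought that the tether would have to bend to bring the radical orbital to the distant alkene carbon, and that this bending should cost energy. Freezing the rotations of the allyl chain would add an entropy cost to the free energy.

Now the geometry. In the reactant alkene, the computation shows C9-C2 of length 1.32 Å at the reactant end. The computed saddle point has C9-C5 measuring 2.38 Å in the transition structure, beside C9-C2 at 1.34 Å at the transition state. The forecast of 2.30 Å for C9-C5 proved 0.08 Å too short. The product has C9-C5 of length 1.51 Å at the product end, beside a C9-C2 length of 1.48 Å in the path's last minimum.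

That brings us to your question about the height.

The neural network potential OrbMol v2 supplied both energies and geometries. Gas-phase free energy (low modes treated after Grimme, 298 K, 1 atm) is meant, measured from the minimum on the reactant side.

For this ring closure, the computation returns a barrier that comes to 5.3 kcal/mol. The blind guess of 10.0 kcal/mol for the barrier lay 4.7 kcal/mol too high. The step as a whole comes with a reaction energy of -38.9 kcal/mol between the path's two minima. The path was traced from a single initial conformer. The potential was fitted to ωB97M-V with def2-TZVPD.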